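Exam question: for the reaction `CC(=O)/[CH:3]=[N+:6](\C)[CH2-:7].N#C/[CH:1]=[CH:5]/C#N>>CC(=O)[C@H:3]1[N:6](C)[CH2:7][C@H:5](C#N)[C@H:1]1C#N`, how high is the barrier of this ring-forming step, and how far does that barrier differ from one computed setting to the next?

The answer starts from the groups on the reacting atoms. The reactant with the nitrogen is a chain of three atoms: C3, N6 and C7. C3 holds one hydrogen and the acetyl group, whose carbonyl carbon is bonded directly to it. N6 holds a methyl group, bears the formal positive charge and is joined to C3 by the drawn double bond. C7 is a methylene end and bears the formal negative charge. The other reactant is an alkene whose double bond is C1-C5. C1 and C5 each hold one hydrogen and one cyano group, and the two cyano groups stand trans as drawn.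

The product shows where these atoms go. C3 is bonded to C1, and C7 is bonded to C5. Going round the product gives N6, C3, C1, C5, C7 and back to N6, a five-membered ring of four carbons and one nitrogen: three ring atoms come from the chain and two from the alkene. The acetyl group on C3 and the cyano group on C1 now sit on neighbouring ring atoms, and the cyano group on C5 sits next to the methylene carbon C7. The methyl group stays on N6, and the product is drawn with no formal charge. No hydrogen moves from one atom to another. C3, C1 and C5 are drawn as stereocentres. Two new bonds form in this one step, and in the transition state between these structures the acetyl carbonyl group is s-cis to the reacting C3-N6 double bond.

No structure was relaxed in a solvent: each number there rests on single points at the gas-phase geometries and is set against the gas phase; energies are electronic, at B3LYP-D3(BJ)/def2-SVP, the barrier counted from the complex of the two partners; 0.5 kcal/mol or less counts as about the same.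

For this saddle point the calculation finds a barrier of 1.5 kcal/mol in the gas phase.

The conductor-like model lowers the barrier by 0.6 kcal/mol in acetonitrile and lowers it by 0.3 kcal/mol in toluene: the second counts as about the same as in the gas phase.

SMD lowers the barrier by 1.0 kcal/mol in acetonitrile and lowers it by 0.4 kcal/mol in toluene: the second counts as about the same as in the gas phase.

For each solvent the two continuum models, the conductor-like one and SMD, give barriers within 0.5 kcal/mol of each other.

Charges are IAO charges.

The labelled atoms are C3 with the acetyl group, N6 with the methyl group, C7 of the methylene end, and C1 and C5 of the alkene, each with its cyano group; at them C3-C1 forms, C7-C5 forms, and C1-C5 and C3-N6 each drop to a single bond.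

At the transition state the labelled atoms bear about as much charge, signs aside, as at the reactant end of the path.

In every 100 steps computed alike whose labelled atoms bear about as much charge, signs aside, at the transition state, acetonitrile in the conductor-like model lowers the barrier in 51, raises it in 16 and leaves it about the same in 33: this step belongs to the 51 with the lower barrier; in SMD acetonitrile lowers this step's barrier.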